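`Clc1cccc(/[CH:4]=[CH:1]\[CH2:2][SiH3:7])c1`

An aryl ring on C4 and a silyl group on C2 stand at the two ends of the three-carbon chain in `Clc1cccc(/[CH:4]=[CH:1]\[CH2:2][SiH3:7])c1>>Clc1cccc([C@@H:4]([SiH3:7])[CH:1]=[CH2:2])c1`.

The step drawn here, read from left to right, is a 1,3-silyl shift of an allylsilane.

The reactant `[SiH3:7][CH2:2]/[CH:1]=[CH:4]\c1cccc(Cl)c1` is a disubstituted alkene: C4 and C1 are joined by the double bond, and each of them bears one hydrogen. C4 also bears the benzene ring, which carries a chlorine atom meta to the chain. This six-membered ring is the same on both sides of the arrow, and none of its bonds stands among those that change. C1 bears C2, a methylene carbon with two hydrogens, which makes C1 the middle atom of the chain C4-C1-C2. C2 holds Si7, a silicon atom with three hydrogens and no other substituent. Across the double bond the aryl ring and C2 stand cis, as drawn. Reactant and product are isomers. The Si7-C2 bond breaks and a new Si7-C4 bond forms, so the silyl group passes from one end of the chain to the other. In the same step C2-C1 rises to a double bond and C1-C4 drops to a single bond. The product `[CH2:2]=[CH:1][C@H:4]([SiH3:7])c1cccc(Cl)c1` has a terminal alkene between C1 and C2. C4 now bears silicon, hydrogen, the aryl ring and C1, and it is drawn as a stereocentre of one configuration.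

Both barriers are electronic energies in the gas phase, counted from the reactant at its lowest located minimum, on geometries from B3LYP-D3(BJ)/def2-SVP. Between M06-2X/def2-TZVP and ωB97M-V/def2-TZVP this step's barrier moves by +2.0 kcal/mol: from 46.5 kcal/mol to 48.5 kcal/mol. Eight of ten of the 138 steps of its class computed alike show a move between +1.1 kcal/mol and +2.0 kcal/mol, with a median of +1.5 kcal/mol: this step lies at the upper edge of that span. In eight of ten or more of these steps the class's median, added to the barrier at M06-2X/def2-TZVP, gave the barrier at ωB97M-V/def2-TZVP to within 0.5 kcal/mol: on a next step of the class computed alike allow for that much. For this step the sum is 48.0 kcal/mol and the barrier at ωB97M-V/def2-TZVP 48.5 kcal/mol: 0.5 kcal/mol apart, within the allowance; with nothing added the two barriers lie 2.0 kcal/mol apart; this step is one of the 138 steps counted.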